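Student: If I keep the geometries of this step and only change the level of theory, what happens to the barrier?

Tutor: Start from the step as drawn: `C[C:7]1=[CH:10][CH2:11][CH2:6][CH:12]=[C:1]1c1ccco1.[CH2:13]=[CH2:9]>>C[c:7]1[cH:10][cH:11][cH:6][cH:12][c:1]1-c1ccco1.[CH3:13][CH3:9]`. The left-hand molecule has a six-membered carbon ring. Within that ring, C7 carries a methyl group and C1 carries a furan ring, and these two carbons are bonded to each other. C7 is double-bonded to C10, and C1 is double-bonded to C12. The hydrogens that move, H11 and H6, sit on C11 and C6, two bonded ring carbons with no substituent of their own. C11 is the neighbour of C10, and C6 is the neighbour of C12. The other partner is a two-carbon alkene, C13 double-bonded to C9, with no substituent at either end.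

Comparing the two sides, H11-C11 and C6-H6 break, while H11-C13 and H6-C9 form. C13-C9 drops to a single bond, and the right-hand side shows the furan ring still in place on a benzene ring.

The step drawn here, read from left to right, is a transfer of two hydrogens from a dihydroarene to an alkene, drawn as one step.

The saddle point and the minima on both sides were optimised at B3LYP-D3(BJ)/def2-SVP, and every other level here is a single point on those structures. How high is the barrier at the level of the geometry? What does each of the other levels give for this same saddle point and for the reaction energy?

What follows is electronic energy at B3LYP-D3(BJ)/def2-SVP in the gas phase, with each barrier counted from the separated molecules, wherever nothing else is named. The calculation finds a 23.8 kcal/mol barrier in electronic energy above the separated molecules at B3LYP-D3(BJ)/def2-SVP in the gas phase, and the step comes with a reaction energy that comes to -44.1 kcal/mol in electronic energy between the separate, relaxed molecules of the two sides at B3LYP-D3(BJ)/def2-SVP in the gas phase.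

From here on the atoms stay where that optimisation put them. The next single point gives a 23.4 kcal/mol barrier in electronic energy above the separated molecules at PBE0-D3(BJ)/def2-TZVP//B3LYP-D3(BJ)/def2-SVP in the gas phase, beside a reaction energy that comes to -43.3 kcal/mol in electronic energy between the separate, relaxed molecules of the two sides at PBE0-D3(BJ)/def2-TZVP//B3LYP-D3(BJ)/def2-SVP in the gas phase. Going from B3LYP-D3(BJ)/def2-SVP to PBE0-D3(BJ)/def2-TZVP//B3LYP-D3(BJ)/def2-SVP, in electronic energy in the gas phase, moves the barrier, counted from the separated molecules, by 0.4 kcal/mol: the two values count as about the same.

Another single point on those structures comes to a 30.8 kcal/mol barrier in electronic energy above the separated molecules at M06-2X/6-31G(d)//B3LYP-D3(BJ)/def2-SVP in the gas phase, and the step carries a reaction energy that comes to -43.3 kcal/mol in electronic energy between the separate, relaxed molecules of the two sides at M06-2X/6-31G(d)//B3LYP-D3(BJ)/def2-SVP in the gas phase. Going from B3LYP-D3(BJ)/def2-SVP to M06-2X/6-31G(d)//B3LYP-D3(BJ)/def2-SVP, in electronic energy in the gas phase, raises the barrier, counted from the separated molecules, by 7.0 kcal/mol.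

One level remains, and it yields a 28.3 kcal/mol barrier in electronic energy above the separated molecules at ωB97X-D/def2-SVP//B3LYP-D3(BJ)/def2-SVP in the gas phase, along with a reaction energy that comes to -42.4 kcal/mol in electronic energy between the separate, relaxed molecules of the two sides at ωB97X-D/def2-SVP//B3LYP-D3(BJ)/def2-SVP in the gas phase. Going from B3LYP-D3(BJ)/def2-SVP to ωB97X-D/def2-SVP//B3LYP-D3(BJ)/def2-SVP, in electronic energy in the gas phase, raises the barrier, counted from the separated molecules, by 4.5 kcal/mol. Outside that comparison, ωB97M-V/def2-TZVP, which benchmarks usually find more accurate, gives this step a barrier of 34.9 kcal/mol on the same geometries. ωB97M-V/def2-TZVP also gives this step a reaction energy of -39.7 kcal/mol, though there it is not clearly the better level.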